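`c12n(S(c3cc(C(F)(F)F)ccc3Cl)(=O)=O)c[c:7](c1cc(CN1CCN(C)CC1)cc2)[Cl:8].c1[c:2](cccc1)[O-:9]`

I have two bonds to deal with, C7-O9 and C7-Cl8, in `c12n(S(c3cc(C(F)(F)F)ccc3Cl)(=O)=O)c[c:7](c1cc(CN1CCN(C)CC1)cc2)[Cl:8].c1[c:2](cccc1)[O-:9]>>c1c(ccc(c1S(n1c2ccc(CN3CCN(CC3)C)cc2[c:7]([O:9][c:2]2ccccc2)c1)(=O)=O)Cl)C(F)(F)F.[Cl-:8]`. C7-O9 forms. C7-Cl8 breaks. O9 is the negatively charged oxygen of the phenoxide, bonded to C2 of its ring. C7 is a ring carbon of the substrate and bears Cl8. In the products O9 is bonded to both C2 and C7, and Cl8 stands alone as chloride. Each side carries one negative charge. The second chlorine of the substrate, on the aryl ring attached to the sulfonyl group, keeps its bond.

The change drawn is an attack by an anion on an aromatic carbon that bears a halogen.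

How high is the barrier at this one saddle point? Which kind of energy do I quote? From which zero do I count? I take these questions in turn.

One convention comes first: numbers mean gas-phase electronic energy, measured from the separate molecules, except where stated. A neural network potential named OrbMol v2 produced both geometries and energies.

Now the bare number. The saddle point carries a 4.1 kcal/mol barrier above the isolated molecules, in electronic energy. I commit to that as my reference. The barrier belongs to one starting conformer.

Next I go from bare electronic energy straight to free energy. The treatment of low modes after Grimme gives each vibration an entropy between that of a harmonic oscillator and that of a free rotor, the softer the vibration the closer to the rotor, while zero-point energy and enthalpy stay harmonic. Free energy (low modes treated after Grimme, 298 K, 1 atm) instead of electronic energy lifts the barrier from the isolated molecules by 13.8 kcal/mol. I write the step down with a 17.9 kcal/mol barrier above the separated molecules, in free energy.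

Now the zero. So far I have counted from the separate molecules. The two partners also form a minimum of their own, and that gives me a second place to count from. Counting from the partners' complex instead of the separate molecules adds 26.5 kcal/mol to the electronic barrier. Taken from there, the saddle point carries a 30.6 kcal/mol barrier above the partners' complex, in electronic energy. The same place gives the saddle point a 30.1 kcal/mol barrier above the complex of both partners, in free energy.

One question remains: where does the step lead? The step has a reaction energy of -11.7 kcal/mol from the first minimum to the last, with the products together as one complex (a count from the complex of the reactants, not from the isolated molecules), in electronic energy. The potential was fitted to ωB97M-V with def2-TZVPD. The energy of the saddle point was lowered by three tenths of a kcal/mol, a shift fitted to DFT on related steps.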